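`O=[C:4]1[O:5][C@@H:2]2[CH:6]=[CH:3][C@@:11]1(F)[CH:1]=[CH:9]2>>O=[C:4]=[O:5].F[c:11]1[cH:3][cH:6][cH:2][cH:9][cH:1]1`

`CC(C)(C)[C:9]1=[CH:1][C@:11]2(F)[C:4](=O)[O:5][C@H:2]1[CH:6]=[CH:3]2>>O=[C:4]=[O:5].CC(C)(C)[c:9]1[cH:2][cH:6][cH:3][c:11](F)[cH:1]1`

Each of the two reactions drawn here, read from left to right, is a retro-Diels-Alder loss of carbon dioxide from the bicyclic adduct of a 2-pyrone and an alkyne.

The single change between the two structures is the group on C9: a hydrogen atom in the hydrogen member, a tert-butyl group in the tert-butyl member. Each reactant is a bicyclic lactone with two bridgehead carbons, C2 and C11, joined by three bridges. C6 and C3 form one bridge, linked by a double bond. C9 and C1 form another, also linked by a double bond. The third is the ester unit of O5 and the carbonyl carbon C4. C2 carries a hydrogen atom and C11 the fluorine. Two bonds break in each reaction, C11-C4 and C2-O5, and no new bond forms between atoms that were apart. O5-C4 rises to a double bond, and C4 departs with O5 and its carbonyl oxygen as carbon dioxide. C11, C3, C6, C2, C9 and C1 end as a benzene ring. C9 stands directly next to C2, whose bond to O5 breaks, and C1 separates it from C11. The other product is fluorobenzene in the hydrogen member; in the tert-butyl member it is a fluorobenzene with the tert-butyl group on C9, and C1 lies between the two substituted carbons.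

Both levels use one set of geometries, optimised at B3LYP-D3(BJ)/def2-SVP; no lower barrier is named where the two lie within 1.0 kcal/mol; electronic energy and the gas phase apply to every barrier here; for either member a barrier is the height above the reactant at its lowest located minimum.

At B3LYP-D3(BJ)/def2-SVP the calculation gives 13.1 kcal/mol for the hydrogen member and 14.2 kcal/mol for the tert-butyl member; between the two lies a gap of 1.1 kcal/mol, the hydrogen member being the lower.

The barriers at B3LYP-D3(BJ)/def2-TZVP are 11.7 kcal/mol for the hydrogen member and 12.9 kcal/mol for the tert-butyl member; between the two lies a gap of 1.2 kcal/mol, the hydrogen member being the lower.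

From B3LYP-D3(BJ)/def2-SVP to B3LYP-D3(BJ)/def2-TZVP the hydrogen member's barrier moves by -1.4 kcal/mol and the tert-butyl member's by -1.3 kcal/mol; the gap, the tert-butyl member's barrier less the hydrogen member's, goes from +1.1 kcal/mol to +1.2 kcal/mol: a move of 0.1 kcal/mol.

Over 329 counted pairs, made of 247 reactions of this class, 1.6 kcal/mol is the median size of a barrier's move and 0.2 kcal/mol that of a gap's; eight of ten gaps move by 0.3 kcal/mol or less; of the 129 pairs with a called gap at B3LYP-D3(BJ)/def2-SVP the order is the same at B3LYP-D3(BJ)/def2-TZVP for 111, the other way round for none and too close to call for 18; this pair is among those counted.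

When a further pair of the class is taken up, the gap at B3LYP-D3(BJ)/def2-SVP stands for the gap at B3LYP-D3(BJ)/def2-TZVP, give or take 0.3 kcal/mol in eight cases of ten; the barriers themselves move at least twice as far: 1.6 kcal/mol in the median against 0.2 kcal/mol; none of these numbers says how accurate either level is.

Here the gap moves by 0.1 kcal/mol, which is within the allowance of 0.3 kcal/mol; the hydrogen member has the lower barrier at B3LYP-D3(BJ)/def2-SVP and at B3LYP-D3(BJ)/def2-TZVP alike: the order holds.

How often such an estimate holds was counted on some computed cases of the class; for further cases it may hold less often.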